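Bonds to make and break in `CC(C)(C)[C:3]1=[C:5](Cl)[CH2:9][O:7][C:8](=O)[CH2:2]1>>CC(C)(C)[C:3]([C:5](Cl)=[CH2:9])=[CH2:2].O=[C:8]=[O:7]`: C2-C8 breaks and C9-O7 breaks, and no bond forms between atoms that start apart. The reactant is a six-membered ring with one oxygen in it, a cyclic ester with one carbon-carbon double bond. Walking the ring from that double bond: C3 carries a tert-butyl group and C5 carries a chlorine; C5 is joined to the methylene carbon C9, C9 to the ring oxygen O7, O7 to the carbonyl carbon C8, and C8 to the methylene carbon C2, which is bonded to C3. The ring comes apart into two molecules. One is carbon dioxide: O7-C8 rises to a double bond, and C8 now bears two oxygens and nothing else. In the other, C2-C3 rises to a double bond, C5-C9 rises to a double bond and C3-C5 drops to a single bond, which gives an open-chain diene with methylene ends at C2 and C9.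

The numbers of 45 reactions of our own computing, each, as drawn, a retro-hetero-Diels-Alder loss of carbon dioxide from a 3,6-dihydro-2-pyranone to a diene, stand together on a card (a summary in numbers, counted over reactions of one class) of this reaction's class; these reactions all start from a 3,6-dihydro-2-pyranone with groups at positions 4 and 5, neither of them an aryl or hetaryl group; they have 9 to 12 non-hydrogen atoms in all. The level is ωB97M-V/def2-TZVP//B3LYP-D3(BJ)/def2-SVP in the gas phase, the energies are electronic, and a barrier counts from the minimum at the reactant end of the path. Half of the card's barriers lie under 45.3 kcal/mol, half over it; the middle eight tenths reach from 36.4 kcal/mol to 50.5 kcal/mol. The card's test on itself: each member is left out in turn and given the median of the others; the mean absolute error is 3.3 kcal/mol, and 58% of the estimates lie within two kcal/mol. This reaction's own estimate, made without it, is 45.3 kcal/mol. Computed, this reaction's barrier comes to 45.6 kcal/mol. Against the card's middle eight tenths this barrier lies inside the span. 0.3 kcal/mol too low: so the estimate came out, a miss smaller than the card's mean error of 3.3 kcal/mol. At the saddle point, C2-C8 measures 1.69 Å to 1.80 Å in eight of ten of the card's reactions, 1.75 Å by the card's estimate and 1.75 Å in the calculation; C9-O7 measures 2.14 Å to 2.22 Å in eight of ten of the card's reactions, 2.18 Å by the card's estimate and 2.20 Å in the calculation.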